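How high is the barrier for `C1CC12[CH:4]=[CH:6][CH:9]=[CH:3]2.CCC[CH:8]=[O:1]>>CCC[C@@H:8]1[C@@H:4]2C3(CC3)[C@@H:3]([CH:9]=[CH:6]2)[O:1]1`, and what does its transition state look like?

The forecaster thought that a carbonyl group with no strongly withdrawing substituent would be a poor partner for a diene, and it expected that to weigh on the barrier. Before we follow that thought further, let us read the structures together.

The step drawn here, read from left to right, is a hetero-Diels-Alder reaction of a diene with a heterodienophile.

Partner A is `[CH:6]1=[CH:4]C2([CH:3]=[CH:9]1)CC2`, which bears C3, C4, C6 and C9, and partner B is `CCC[CH:8]=[O:1]`, which bears O1 and C8. Partner A is a five-membered ring in which the carbon between C3 and C4 also belongs to a cyclopropane, and partner B carries its propyl chain on C8. Two bonds form, C4-C8 and C3-O1, and they close a six-membered ring that holds O1. C4-C6 and C9-C3 drop to single bonds, C6-C9 rises to a double bond, and C8-O1 drops to a single bond. The path under study is the exo one.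

Now back to the forecaster. The forecaster reasoned that the five-membered ring would hold the diene ready to react, and it judged that the cyclopropane would change the electronics little. The forecaster reasoned that C4-C8 would be the more developed of the two forming bonds at the transition state. It thought that oxygen would be a poor electrophilic end, so C3-O1 would stay the longer of the two. It expected a transition state neither early nor late, since both bonds should be partly formed and the diene should keep part of its conjugation.

Now we can turn to the calculation, and to energies. Unless something else is named, barriers are counted from the separated molecules and given in electronic energy, in the gas phase, at ωB97M-V/def2-TZVP//B3LYP-D3(BJ)/def2-SVP. A quick estimate of the climb is a 22.5 kcal/mol barrier at B3LYP-D3(BJ)/def2-SVP in the gas phase, in electronic energy, above the separated molecules. The main figure for this step is a 26.1 kcal/mol barrier at ωB97M-V/def2-TZVP//B3LYP-D3(BJ)/def2-SVP in the gas phase, in electronic energy, above the separated molecules. The blind forecast of 26.0 kcal/mol for the barrier in electronic energy above the separated molecules at ωB97M-V/def2-TZVP//B3LYP-D3(BJ)/def2-SVP in the gas phase turned out 0.1 kcal/mol too low, which counts as a hit. The step as a whole comes to a -6.6 kcal/mol reaction energy at ωB97M-V/def2-TZVP//B3LYP-D3(BJ)/def2-SVP in the gas phase, in electronic energy, between the separate, relaxed molecules of the two sides.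

What goes into that climb? Bending the two molecules into their transition-state shapes has a price. The electronic distortion energy of partner B at B3LYP-D3(BJ)/def2-SVP in the gas phase, 19.1 kcal/mol, is smaller than that of partner A, 25.3 kcal/mol. Set against this is an electronic interaction energy of -22.0 kcal/mol between the two distorted partners at the transition state at B3LYP-D3(BJ)/def2-SVP in the gas phase.

The frontier orbitals come next, with the HOMO of partner A at -5.8 eV at B3LYP-D3(BJ)/def2-SVP and the LUMO of partner B at -0.7 eV at B3LYP-D3(BJ)/def2-SVP. The gap from the HOMO of partner A to the LUMO of partner B at B3LYP-D3(BJ)/def2-SVP, 5.1 eV, is smaller than the gap from the HOMO of partner B to the LUMO of partner A at B3LYP-D3(BJ)/def2-SVP, 6.3 eV. As for the course of the reaction, the path has a single stage.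

Let us look at the geometry of the saddle point, beginning with the carbon-carbon bond. The optimised structure has C4-C8 at 1.95 Å at the transition state. The forecast of 2.05 Å for C4-C8 turned out 0.10 Å too long, which counts as a hit. That path ends with C4-C8 at 1.57 Å at the product end of the path.

Then comes the carbon-oxygen bond, where the computed structure has C3-O1 at 2.08 Å at the transition state. The forecast of 2.25 Å for C3-O1 turned out 0.17 Å too long. Its path ends with C3-O1 at 1.45 Å at the product end of the path.

Two more measures help here. By bond order is meant the Wiberg bond order in the IAO basis, by charge the IAO charge, at B3LYP-D3(BJ)/def2-SVP. Charge moves between the molecules: partner A has given up 0.26 e of charge at the transition state, and partner B has taken up 0.26 e of charge at the transition state.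

Inside the old framework, the diene carbons show a C4-C6 bond order of 1.29 at the transition state, a C9-C3 bond order of 1.38 and a C6-C9 bond order of 1.49. The carbonyl bond stands at a C8-O1 bond order of 1.37.

For the new bonds, the bond order of C3-O1 at the transition state, 0.34, is smaller than that of C4-C8, 0.54. C4-C8 has covered 56% of the way to its product bond order at the transition state, and C3-O1 has covered 37% of the way to its product bond order. At the transition state, C3-O1 is less advanced than C4-C8. On average the two forming bonds stand at 47% of their change in bond order at the transition state, and the calculation reports a synchronicity of 0.79 at the transition state.

On the look of the transition state, the blind forecast that the transition state would be central holds: this is a central transition state.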